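The step to read, for the bonds it makes and breaks: `CC/[C:6](=[CH:2]/[N-:7][N+:8]#[C:5]C)[CH3:3]>>CC[C:6](/[CH:2]=[N:7]\[N:8]=[CH:5]\C)=[CH2:3]`.

The step drawn here, read from left to right, is a [1,6] shift of hydrogen from a methyl group, cis to the dipole on the far carbon of the vinyl group, to the nitrile carbon of an N-vinyl nitrile imine, giving an azine. This shift is one of two rival steps of this nitrile imine, and this calculation does not show it to beat the other, ring closure to a 4H-pyrazole.

H3-C5 is the new bond on the product side, and H3-C3 is lost. On the left stands the nitrile imine: C5 carries a methyl group and is triple-bonded to N8, which bears the positive formal charge, while N7 bears the negative one and is bonded to C2. C2 has one hydrogen and a double bond to C6, and C6 carries an ethyl group as well as the methyl carbon C3, with H3 on it. On the right stands the azine, with no formal charges. C3 is now a methylene end, and C3-C6 rises to a double bond. C2-N7 rises to a double bond, while C6-C2 drops to a single bond. N8-C5 is drawn double on this side, and C5 bears the former H3 beside its methyl group.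

The two levels differ in how the energy is computed, not in the structures: the geometries are those of B3LYP-D3(BJ)/def2-SVP; a reaction energy is the difference between the reactant and the product, each at its lowest located minimum; the comparison is of electronic energies in the gas phase. From M06-2X/def2-TZVP to ωB97M-V/def2-TZVP this step's reaction energy goes from -21.4 kcal/mol to -24.7 kcal/mol: the reaction energy shifts by -3.3 kcal/mol. In this class, with 99 steps counted, the shift has a median of -3.7 kcal/mol, eight of ten from -5.1 kcal/mol to -2.9 kcal/mol; this step is among those counted and lies inside that span. For a further step of this class, the estimate of the reaction energy at ωB97M-V/def2-TZVP is the value at M06-2X/def2-TZVP less 3.7 kcal/mol, allowing 1.4 kcal/mol, as far as that span reaches from the median; what the margin covers is the shift's spread among the counted steps, not the error of either level. This step by the rule: -21.4 kcal/mol less 3.7 kcal/mol comes to -25.1 kcal/mol, where ωB97M-V/def2-TZVP gives -24.7 kcal/mol; the two values lie 0.4 kcal/mol apart, inside the margin; if the 3.7 kcal/mol is left out, the gap comes to 3.3 kcal/mol.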